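In the reaction `Cl[C:9][CH2:8]C1CCC1>>Cl/[CH:9]=[CH:8]/C1CCC1`, H8-C9 forms and H8-C8 breaks. The step drawn here, read from left to right, is a 1,2-shift of hydrogen in a singlet carbene. On the left stands the carbene `Cl[C:9][CH2:8]C1CCC1`: C9 is the carbene carbon, and its two bonded partners are a chlorine atom and C8. C8 is a methylene carbon carrying H8, a second hydrogen and a cyclobutyl group. On the right stands the chloroalkene `Cl/[CH:9]=[CH:8]/C1CCC1`. H8 passes from C8 to C9. C8-C9, a single bond on the left, rises to a double bond on the right. In the product, C9 carries the chlorine atom and the former H8, and C8 carries the cyclobutyl group and the remaining hydrogen. Across the double bond, the drawing places the chlorine atom and the cyclobutyl group trans to each other. The energies are electronic, in the gas phase; each reaction energy is taken between the reactant and the product, each at its lowest located minimum; both levels are run on one set of geometries, from B3LYP-D3(BJ)/def2-SVP. For this step the calculation gives a reaction energy of -61.1 kcal/mol at M06-2X/def2-TZVP and of -58.7 kcal/mol at ωB97M-V/def2-TZVP: the reaction energy shifts by +2.4 kcal/mol. In this class, with 117 steps counted, shifts run from +1.8 kcal/mol to +3.1 kcal/mol in eight cases of ten, with a median of +2.5 kcal/mol; this step is among those counted and lies inside that span. Given a further step of the class, the class's rule gives that step's reaction energy at ωB97M-V/def2-TZVP as the one at M06-2X/def2-TZVP plus 2.5 kcal/mol, with a margin of 0.7 kcal/mol (how far that span reaches from its median); what the margin covers is the shift's spread among the counted steps, not the error of either level. Worked on this step, -61.1 kcal/mol plus 2.5 kcal/mol makes -58.6 kcal/mol, where ωB97M-V/def2-TZVP gives -58.7 kcal/mol; the difference, 0.1 kcal/mol, is inside the margin.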